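The first thought on seeing the structures goes to the drawn step itself: `C[S:2][O:1][C@H:3](c1cccc([N+](=O)[O-])c1)[C:4]#[CH:8]>>C[S@:2]([CH:8]=[C:4]=[CH:3]c1cccc([N+](=O)[O-])c1)=[O:1]`.

As drawn, from left to right, this step is a [2,3]-sigmatropic rearrangement of a propargylic sulfenate to an allenyl sulfoxide.

On the left, S2 carries a methyl group and is bonded to O1. O1 is bonded to C3, which bears one hydrogen and an aryl ring with a nitro group. C3 is joined to the alkyne carbon C4, and the terminal alkyne carbon C8 is the partner of C4. On the right, S2 keeps its methyl group, is bonded to C8 and holds O1 by a double bond, and C8, C4 and C3 form an allene. C8-S2 forms and C3-O1 breaks. As drawn, O1-S2 rises to a double bond and C4-C3 rises to a double bond, while C8-C4 is triple on the left and double on the right.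

The forecaster pictured the sulfur lone pair attacking C8 as C3-O1 stretches, all within a ring of five atoms. The forecaster thought the step should be easy because of this cyclic arrangement. The forecaster argued that the oxygen-sulfur single bond would become a strong sulfoxide bond, and that this should make the step clearly exothermic. It reasoned that the aryl group on C3 should stabilise the partial positive charge developing there as C3-O1 loosens. The forecaster judged that the nitro group would weaken this help by pulling electron density out of the ring. The forecaster expected a modest net rise in the barrier against an unsubstituted phenyl group, and it inferred its barrier from that balance.

The forecaster then turned to the geometry and expected both partial bonds to be well stretched at the transition state. It reasoned that C8-S2 should be the longer of the two because it involves the larger sulfur atom. The forecaster assumed that bond breaking and bond making would both stand near the middle of their change. It judged that the exothermicity should pull the transition state only slightly toward the reactant, and it concluded that the position would be central.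

The calculation takes up these questions one at a time, beginning with the energy of the step. For the energies of this text, unless something else is named, barriers are counted from the reactant at its lowest located minimum and given in electronic energy, in the gas phase, at ωB97M-V/def2-TZVP//B3LYP-D3(BJ)/def2-SVP.

The two ends of the step are related by a reaction energy of -6.2 kcal/mol in electronic energy between the reactant and the product, each at its lowest located minimum at ωB97M-V/def2-TZVP//B3LYP-D3(BJ)/def2-SVP in the gas phase.

The climb from `C#C[C@H](OSC)c1cccc([N+](=O)[O-])c1` to the transition state comes out as a barrier of 22.1 kcal/mol in electronic energy above the reactant at its lowest located minimum at ωB97M-V/def2-TZVP//B3LYP-D3(BJ)/def2-SVP in the gas phase.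

The blind forecast of 22.0 kcal/mol for the barrier in electronic energy above the reactant at its lowest located minimum at ωB97M-V/def2-TZVP//B3LYP-D3(BJ)/def2-SVP in the gas phase turned out 0.1 kcal/mol too low, which counts as a hit.

The geometry comes next, and the breaking bond is the natural place to start. The computed path has C3-O1 at 1.43 Å at the reactant end of the path and C3-O1 at 1.95 Å at the transition state.

The forecast of 2.00 Å for C3-O1 turned out 0.05 Å too long, which counts as a hit.

The forming bond is read from the other end of the path. The optimised structures have C8-S2 at 1.85 Å at the product end of the path and C8-S2 at 2.58 Å at the transition state.

The forecast of 2.40 Å for C8-S2 turned out 0.18 Å too short.

What remains is the electronic look of the transition state, and the path has a single stage. For this part, the bond orders are of Wiberg's kind, in the IAO basis and the charges are IAO charges, at B3LYP-D3(BJ)/def2-SVP.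

The two bonds drawn as changing stand at a bond order of 0.24 for C8-S2 at the transition state and a bond order of 0.43 for C3-O1. The three bonds around them in the ring show a bond order of 1.31 for C4-C3, a bond order of 1.14 for O1-S2 and a bond order of 2.53 for C8-C4.

At sulfur, the calculation pairs S2 with a charge of 0.33 e at the reactant end of the path with S2 with a charge of 0.62 e at the transition state. Its oxygen neighbour shows O1 with a charge of -0.50 e at the reactant end of the path beside O1 with a charge of -0.65 e at the transition state.

Progress along the bond orders can be stated bond by bond: C8-S2 has covered 30% of the way to its product bond order, and C3-O1 has covered 54% of the way to its product bond order. The forming bond is thus less far along than the forecaster assumed in placing both bonds near the middle of their change.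

C3-O1 is further along than C8-S2 at the transition state.

On average the two forming and breaking bonds stand at 42% of their change in bond order at the transition state.

On the position of the transition state along the path, the blind forecast that the transition state would be central holds: this is a central transition state.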